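What can be trusted before any energy is named? Only the drawing. In `CCC/[C:2](C)=[S+:8]/[O-:4]`, C2 carries a propyl and a methyl group and is joined to S8, and S8 carries O4. In the alkyne `[CH:5]#[C:1]C(F)(F)F`, C1 bears the trifluoromethyl group and C5 bears a hydrogen; in `[CH:5]#[C:1]C(F)F`, C1 bears the difluoromethyl group instead. The new bonds C2-C1 and O4-C5 close a ring of five atoms: C2, S8, O4, C5 and C1. The two members differ at one place: one fluorine of the trifluoromethyl group is a hydrogen in the difluoromethyl group. That group sits on C1, an atom that gains a bond.

What should this change do? The forecaster reasoned that C2 should be electron rich, and that the alkyne's empty orbital should govern the reaction. It expected both fluoroalkyl groups to lower that orbital, and it expected the trifluoromethyl group to pull it down further. The forecaster also expected the new quaternary centre at C2 and the bonding of C2 to the substituted alkyne carbon to damp this effect. The forecaster concluded that the trifluoromethyl member would have the lower barrier, and it guessed a gap damped by those two factors.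

Energies are given in electronic energy at ωB97M-V/def2-TZVP//B3LYP-D3(BJ)/def2-SVP in the gas phase, unless something else is named, and a barrier is counted from the separated molecules. From one member to the other, the barrier in electronic energy above the separated molecules at ωB97M-V/def2-TZVP//B3LYP-D3(BJ)/def2-SVP in the gas phase of the difluoromethyl member lies 2.0 kcal/mol above that of the trifluoromethyl member. On the direction of the effect: the blind forecast that the trifluoromethyl member would have the lower barrier holds: the barrier in electronic energy above the separated molecules at ωB97M-V/def2-TZVP//B3LYP-D3(BJ)/def2-SVP in the gas phase for the difluoromethyl member, 21.5 kcal/mol, is higher than that for the trifluoromethyl member, 19.5 kcal/mol. The blind forecast of 1.5 kcal/mol for the gap by which the trifluoromethyl member would lie below the other, both barriers taken in electronic energy above the separated molecules at ωB97M-V/def2-TZVP//B3LYP-D3(BJ)/def2-SVP in the gas phase, came out 0.5 kcal/mol too small, which counts as a hit.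

Barriers are single numbers, and the next question is what each transition state looks like. Two terms need fixing for that: by bond order is meant the Wiberg bond order in the IAO basis, by charge the IAO charge, at B3LYP-D3(BJ)/def2-SVP. Where on the path does each saddle point stand? The transition state is early in both members.

The group stands on C1. The question goes to C2-C1, then to O4-C5, and then to the charges on their end atoms. The two members are about the same in the C2-C1 distance, the O4-C5 distance, the charge on C2, the charge on O4 and the charge on C5, all at the transition state.

That leaves C1 itself, the atom bearing the group. The calculation shows C1 with a charge of -0.19 e at the transition state of the trifluoromethyl member, beside C1 with a charge of -0.17 e at the transition state of the difluoromethyl member.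

Where does the step end, once the ring has closed? The reaction energy in electronic energy between the separate, relaxed molecules of the two sides at ωB97M-V/def2-TZVP//B3LYP-D3(BJ)/def2-SVP in the gas phase for the difluoromethyl member, -53.3 kcal/mol, is higher than that for the trifluoromethyl member, -56.1 kcal/mol.

One question remains: what do the barriers look like at the level used for the geometries? The barrier in electronic energy above the separated molecules at B3LYP-D3(BJ)/def2-SVP in the gas phase for the trifluoromethyl member, 9.0 kcal/mol, is lower than that for the difluoromethyl member, 10.6 kcal/mol.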